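`C/[CH:1]=[CH:5]/CC#N.N#Cc1cccc([C:3](=[O:9])[O:8][OH:10])c1>>C[C@@H:1]1[C@@H:5](CC#N)[O:10]1.N#Cc1cccc([C:3]([OH:9])=[O:8])c1`

`C/[CH:1]=[CH:5]/OC(F)(F)F.N#Cc1cccc([C:3](=[O:9])[O:8][OH:10])c1>>C[C@H:1]1[C@H:5](OC(F)(F)F)[O:10]1.N#Cc1cccc([C:3]([OH:9])=[O:8])c1`

Each of the two reactions drawn here, read from left to right, is an epoxidation of an alkene by a peracid (the Prilezhaev reaction).

The single change between the two structures is the group on C5. In the cyanomethyl member that group is a methylene carbon carrying a cyano group; in the trifluoromethoxy member it is an oxygen joined to C5 and to a carbon with three fluorines. In each member the group sits directly on C5, an atom that gains a bond in the reaction.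

The rest of the drawing is the same for both. The alkene is a trans double bond between C1 and C5, with a methyl group on C1 and one hydrogen on each alkene carbon. The oxidant is a peracid on a benzene ring: C3 is the carbonyl carbon, double-bonded to O9 and single-bonded to O8, O8 is joined to O10, and O10 carries H10. A cyano group stands on the ring, meta to the ring carbon that bears C3.

The bond changes are also shared. C1-O10 and C5-O10 form, closing a three-membered ring of C1, C5 and O10. H10-O9 forms, while O10-H10 and O10-O8 break. C1-C5 drops to a single bond, C3-O9 drops to a single bond, and O8-C3 rises to a double bond.

Each member gives two products. One is the epoxide, with the methyl group on C1 and the varied group on C5. The other is the same cyanobenzoic acid in both, with C3 double-bonded to O8 and the former H10 on O9.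

A gap is called only where it is larger than 1.0 kcal/mol; the zero of both barriers is the separated molecules; all barriers here are electronic energies from one level, B3LYP-D3(BJ)/def2-SVP; each structure is the one optimised in the gas phase, with the solvent model added by a single-point calculation.

In the gas phase one finds a barrier of 10.5 kcal/mol for the cyanomethyl member and of 12.0 kcal/mol for the trifluoromethoxy member: the cyanomethyl member has the lower barrier, by 1.5 kcal/mol.

In a conductor-like polarizable continuum model of acetonitrile the calculation gives 8.7 kcal/mol for the cyanomethyl member and 10.2 kcal/mol for the trifluoromethoxy member: the two lie 1.5 kcal/mol apart, and the cyanomethyl member has the lower barrier.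

The cyanomethyl member's barrier moves by -1.8 kcal/mol from the gas phase to the conductor-like model of acetonitrile, the trifluoromethoxy member's by -1.8 kcal/mol; the gap, the trifluoromethoxy member's barrier less the cyanomethyl member's, stays at +1.5 kcal/mol: unchanged to the tenth.

Across 539 counted pairs of 397 reactions in this class, a barrier's move has a median size of 1.7 kcal/mol, a gap's move one of 0.5 kcal/mol, and eight of ten gaps move by no more than 1.3 kcal/mol; where the gap is called in the gas phase, in 380 pairs, the order holds in the conductor-like model of acetonitrile in 320, turns in 3 and is too close to call in 57; this pair is one of those counted.

With a further pair of the class in view, take the gap in the gas phase as the estimate of the gap in the conductor-like model of acetonitrile, usually to within 1.3 kcal/mol; the barriers themselves move at least twice as far: 1.7 kcal/mol in the median against 0.5 kcal/mol; the 1.3 kcal/mol comes from the spread of the gaps' moves and says nothing of the error of the continuum model.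

This pair's own move of the gap, 0.0 kcal/mol, lies within the 1.3 kcal/mol that covers eight cases of ten; the pair's order holds: the cyanomethyl member has the lower barrier in the gas phase and in the conductor-like model of acetonitrile.

How often such an estimate holds was counted on some computed cases of the class; for further cases it may hold less often.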